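Two methyl groups sit on one end of a carbon-carbon double bond, and a sulfur bearing a cyclobutyl ring sits at the far end of the chain: that is what the drawing offers, `C[C:2](C)=[CH:4][CH2:5][O:7][S@:1](=O)C1CCC1>>C[C:2](C)([CH:4]=[CH2:5])[S:1](=O)(C1CCC1)=[O:7]`. On the left, C2 carries both methyl groups and is double-bonded to C4. C4 is joined to the methylene carbon C5, C5 is joined to O7, and O7 is joined to S1, which also carries a second oxygen and the ring of four carbons. On the right, C2 keeps its two methyl groups and now holds the sulfur as well. The new bond C2-S1 forms, and C5-O7 breaks. In the drawing, C4-C5 rises to a double bond, C2-C4 drops to a single bond, and O7-S1 rises to a double bond. The step drawn here, read from left to right, is a [2,3] rearrangement of an allyl sulfinate to an allyl sulfone. At the transition state, the reacting atoms form a ring of five atoms.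

How high is the barrier to this change? Which barrier do we mean, and how far does it move as each energy term comes in? And where does the count begin?

One convention for the numbers: what follows is electronic energy at ωB97M-V/def2-TZVP on geometries from B3LYP-D3(BJ)/def2-SVP in the gas phase, with each barrier counted from the reactant at its lowest located minimum, wherever nothing else is named. For the bare electronic energy, the calculation gives a barrier of 34.1 kcal/mol above the reactant at its lowest located minimum, in electronic energy at ωB97M-V/def2-TZVP//B3LYP-D3(BJ)/def2-SVP in the gas phase.

Zero-point energy is the vibrational energy that a molecule keeps even in its lowest state. With that term included, the saddle point stands at a barrier of 32.6 kcal/mol above the reactant at its lowest located minimum, in electronic energy with zero-point energy at ωB97M-V/def2-TZVP//B3LYP-D3(BJ)/def2-SVP in the gas phase. At B3LYP-D3(BJ)/def2-SVP in the gas phase, electronic energy with zero-point energy in place of electronic energy lowers the barrier, counted from the reactant at its lowest located minimum, by 1.5 kcal/mol.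

Enthalpy is the next kind of energy to try, and it comes to a barrier of 32.3 kcal/mol above the reactant at its lowest located minimum, in enthalpy at ωB97M-V/def2-TZVP//B3LYP-D3(BJ)/def2-SVP in the gas phase. At B3LYP-D3(BJ)/def2-SVP in the gas phase, enthalpy in place of electronic energy lowers the barrier, counted from the reactant at its lowest located minimum, by 1.8 kcal/mol.

The calculation puts the saddle point next at a barrier of 33.8 kcal/mol above the reactant at its lowest located minimum, in free energy (harmonic, 1 atm) at ωB97M-V/def2-TZVP//B3LYP-D3(BJ)/def2-SVP in the gas phase. At B3LYP-D3(BJ)/def2-SVP in the gas phase, free energy (harmonic, 1 atm) in place of electronic energy moves the barrier, counted from the reactant at its lowest located minimum, by 0.3 kcal/mol: the two values count as about the same.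

What happens with the low modes treated differently? That treatment brings a barrier of 33.2 kcal/mol above the reactant at its lowest located minimum, in free energy (low modes after Grimme, 1 atm) at ωB97M-V/def2-TZVP//B3LYP-D3(BJ)/def2-SVP in the gas phase. At B3LYP-D3(BJ)/def2-SVP in the gas phase, free energy (low modes after Grimme, 1 atm) in place of electronic energy moves the barrier, counted from the reactant at its lowest located minimum, by 0.9 kcal/mol: the two values count as about the same.

Now the standard state. The harmonic treatment with the new standard state gives a barrier of 33.8 kcal/mol above the reactant at its lowest located minimum, in free energy (harmonic, 1 M) at ωB97M-V/def2-TZVP//B3LYP-D3(BJ)/def2-SVP in the gas phase. The treatment after Grimme gives a barrier of 33.2 kcal/mol above the reactant at its lowest located minimum, in free energy (low modes after Grimme, 1 M) at ωB97M-V/def2-TZVP//B3LYP-D3(BJ)/def2-SVP in the gas phase.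

Where else can the count begin? The path has a minimum at its reactant end, and that is a starting point of its own. From there, the calculation arrives at a barrier of 34.3 kcal/mol above the minimum at the reactant end of the path, in electronic energy at ωB97M-V/def2-TZVP//B3LYP-D3(BJ)/def2-SVP in the gas phase.

Where does the step lead? The path shows a 7.5 kcal/mol reaction energy between the minima at the two ends of the path, in electronic energy at B3LYP-D3(BJ)/def2-SVP in the gas phase. The step has a -5.0 kcal/mol reaction energy between the minima at the two ends of the path, in electronic energy at ωB97M-V/def2-TZVP//B3LYP-D3(BJ)/def2-SVP in the gas phase.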